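Question: for the rearrangement `C[C@@H:2]([C:1](O)=[O:6])[C:5](N)=O>>C/[CH:2]=[C:1](/O)[O:6][C:5](N)=O`, how high is the barrier of this one step at each of the levels applied to it, and by how much does each of the other levels differ from the level of the geometries?

Answer. The bond C5-O6 forms and the bond C2-C5 breaks. In the reactant `C[C@H:2]([C:5](N)=O)[C:1](=[O:6])O` the carbon C2 carries a methyl group, the acid carbon C1 and the amide carbon C5. O6 is the carbonyl oxygen of the acid group on C1. The amide group therefore leaves C2 and arrives at O6, an atom two bonds away along C2, C1, O6. In the drawn structures C2-C1 rises to a double bond and C1-O6 drops to a single bond. The product `C/[CH:2]=[C:1](/O)[O:6][C:5](N)=O` then has the amide carbon bound to oxygen, and C1 carries both a hydroxyl group and O6. At the saddle point the reacting atoms C2, C1, O6 and C5 form a ring of four atoms.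

The saddle point and the minima on both sides of it were optimised once; every other level is a single point on those structures. What is open is this: how high does the amide group have to be carried on its way from C2 to O6, and what does each level say about that height? What does the step cost between its two end minima?

A convention is needed for the energies: the level is B3LYP-D3(BJ)/def2-SVP in the gas phase and the energies are given in electronic energy, unless something else is named; a barrier is counted from the minimum at the reactant end of the path.

As for the barriers, keeping the structures of the saddle point and of the minima on both sides as B3LYP-D3(BJ)/def2-SVP gave them, the barrier in electronic energy above the minimum at the reactant end of the path in the gas phase is 74.4 kcal/mol at B3LYP-D3(BJ)/def2-SVP, 76.5 kcal/mol at M06-2X/def2-TZVP and 76.3 kcal/mol at ωB97M-V/def2-TZVP.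

Next come the reaction energies, taken in the same order of levels. The geometry's own treatment yields a 21.1 kcal/mol reaction energy in electronic energy between the minima at the two ends of the path at B3LYP-D3(BJ)/def2-SVP in the gas phase. The first single point leads to a 20.4 kcal/mol reaction energy in electronic energy between the minima at the two ends of the path at M06-2X/def2-TZVP//B3LYP-D3(BJ)/def2-SVP in the gas phase. The second single point leads to a 22.8 kcal/mol reaction energy in electronic energy between the minima at the two ends of the path at ωB97M-V/def2-TZVP//B3LYP-D3(BJ)/def2-SVP in the gas phase.

The differences against the level of the geometries remain. For the first of the two, in electronic energy in the gas phase, the change from B3LYP-D3(BJ)/def2-SVP to M06-2X/def2-TZVP//B3LYP-D3(BJ)/def2-SVP raises the barrier, counted from the minimum at the reactant end of the path, by 2.0 kcal/mol. For the second, in electronic energy in the gas phase, the change from B3LYP-D3(BJ)/def2-SVP to ωB97M-V/def2-TZVP//B3LYP-D3(BJ)/def2-SVP raises the barrier, counted from the minimum at the reactant end of the path, by 1.9 kcal/mol.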